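`CS[C:3]1=[CH:6][C@:2]2(C)[CH:8]=[CH:5][C@H:10]1[C:9](=O)[O:4]2`

The methylthio group sits on C3, and C3 is bonded to the bridgehead C10, which carries one hydrogen and the carbonyl carbon C9. The other bridgehead, C2, carries a methyl group and the ring oxygen O4, and O4 is bonded to C9. Two carbon bridges join the bridgeheads, C3 and C6 on one side and C5 and C8 on the other, each with a double bond as drawn. The third bridge is C9 and O4. The step as drawn is `CS[C:3]1=[CH:6][C@:2]2(C)[CH:8]=[CH:5][C@H:10]1[C:9](=O)[O:4]2>>CS[c:3]1[cH:10][cH:5][cH:8][c:2](C)[cH:6]1.O=[C:9]=[O:4]`.

As drawn, from left to right, this step is a retro-Diels-Alder loss of carbon dioxide from the bicyclic adduct of a 2-pyrone and an alkyne.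

Which bonds go? C10-C9 breaks and C2-O4 breaks, so C9 leaves with O4 and its carbonyl oxygen as carbon dioxide. The ring of C2, C6, C3, C10, C5 and C8 remains as a benzene ring, with the methylthio and methyl groups meta to each other.

What should that cost, and what should it release? The forecaster reasoned that the new benzene ring and the stable carbon dioxide would supply a strong driving force. The forecaster argued that this extrusion should be an allowed pericyclic process. It reasoned that the leaving fragment would already hold part of its carbonyl, and that the carbon-oxygen bond would be weaker than a carbon-carbon bond. Both features should make the loss easier than in an all-carbon analogue. An early gain of the benzene ring should ease the climb further.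

Now the height of the saddle point. What follows is electronic energy at ωB97M-V/def2-TZVP on geometries from B3LYP-D3(BJ)/def2-SVP in the gas phase wherever nothing else is named, with each barrier counted from the reactant at its lowest located minimum. The calculation gives a barrier in electronic energy above the reactant at its lowest located minimum at ωB97M-V/def2-TZVP//B3LYP-D3(BJ)/def2-SVP in the gas phase that comes to 15.1 kcal/mol. The blind forecast of 27.0 kcal/mol for the barrier in electronic energy above the reactant at its lowest located minimum at ωB97M-V/def2-TZVP//B3LYP-D3(BJ)/def2-SVP in the gas phase lies 11.9 kcal/mol over the calculated value.

From which point is this height counted? The minimum at the reactant end of the path is a starting point of its own. Counted from there, that saddle point gives a barrier in electronic energy above the minimum at the reactant end of the path at ωB97M-V/def2-TZVP//B3LYP-D3(BJ)/def2-SVP in the gas phase that comes to 14.8 kcal/mol.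

How much hangs on the functional? The geometries stay fixed, and only the energy evaluation changes. The barrier in electronic energy above the reactant at its lowest located minimum in the gas phase, always with the saddle point and the minima on both sides as optimised at B3LYP-D3(BJ)/def2-SVP, comes to 10.0 kcal/mol at B3LYP-D3(BJ)/def2-SVP, 15.5 kcal/mol at M06-2X/def2-TZVP, 12.6 kcal/mol at PBE0-D3(BJ)/def2-TZVP, 15.0 kcal/mol at ωB97X-D/def2-SVP and 15.1 kcal/mol at ωB97M-V/def2-TZVP. Each of these can be set against the level of the geometries themselves. In electronic energy in the gas phase, the change from B3LYP-D3(BJ)/def2-SVP to M06-2X/def2-TZVP//B3LYP-D3(BJ)/def2-SVP raises the barrier, counted from the reactant at its lowest located minimum, by 5.5 kcal/mol. Next, in electronic energy in the gas phase, the change from B3LYP-D3(BJ)/def2-SVP to PBE0-D3(BJ)/def2-TZVP//B3LYP-D3(BJ)/def2-SVP raises the barrier, counted from the reactant at its lowest located minimum, by 2.6 kcal/mol. And last, in electronic energy in the gas phase, the change from B3LYP-D3(BJ)/def2-SVP to ωB97X-D/def2-SVP//B3LYP-D3(BJ)/def2-SVP raises the barrier, counted from the reactant at its lowest located minimum, by 5.0 kcal/mol.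

What does a surrounding continuum do to the saddle point? Four models answer this. Going from the gas phase to a conductor-like polarizable continuum model of acetonitrile at B3LYP-D3(BJ)/def2-SVP, in electronic energy, lowers the barrier, counted from the reactant at its lowest located minimum, by 1.3 kcal/mol, and going from the gas phase to the SMD (solvation model based on density) continuum model of acetonitrile at B3LYP-D3(BJ)/def2-SVP, in electronic energy, moves the barrier, counted from the reactant at its lowest located minimum, by 0.8 kcal/mol, which counts as about the same. Going from the gas phase to a conductor-like polarizable continuum model of toluene at B3LYP-D3(BJ)/def2-SVP, in electronic energy, moves the barrier, counted from the reactant at its lowest located minimum, by 0.7 kcal/mol, which counts as about the same, and going from the gas phase to the SMD (solvation model based on density) continuum model of toluene at B3LYP-D3(BJ)/def2-SVP, in electronic energy, moves the barrier, counted from the reactant at its lowest located minimum, by 0.3 kcal/mol, which counts as about the same.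

Where does the step lead? The step has a -45.2 kcal/mol reaction energy in electronic energy between the minima at the two ends of the path at ωB97M-V/def2-TZVP//B3LYP-D3(BJ)/def2-SVP in the gas phase. It shows a -51.5 kcal/mol reaction energy in electronic energy between the minima at the two ends of the path at B3LYP-D3(BJ)/def2-SVP in the gas phase. The calculation adds a -40.6 kcal/mol reaction energy in electronic energy between the separate, relaxed molecules of the two sides at ωB97M-V/def2-TZVP//B3LYP-D3(BJ)/def2-SVP in the gas phase. The blind forecast of -50.0 kcal/mol for the reaction energy in electronic energy between the separate, relaxed molecules of the two sides at ωB97M-V/def2-TZVP//B3LYP-D3(BJ)/def2-SVP in the gas phase lies 9.4 kcal/mol under the calculated value.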